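`CC/[N:2]=[C:8](\C)[CH-:9][N+:4]#[C:7]C`

Which bonds among N2, C7, N4, C8 and C9 have to be made and broken in `CC/[N:2]=[C:8](\C)[CH-:9][N+:4]#[C:7]C>>CC[n:2]1[c:7](C)[n:4][cH:9][c:8]1C`?

The step drawn here, read from left to right, is a ring closure of a C-imidoyl nitrile ylide to an imidazole.

Start with the list of bonds. C7-N2 forms, and it is the one new bond between atoms that were apart in the reactant. No bond breaks. The other three entries on the list are changes of order between atoms that stay bonded to each other. C8-N2 drops to a single bond. C9-C8 rises to a double bond. C7-N4 is drawn triple in the reactant and double in a Kekulé drawing of the product.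

Now look at what carries those bonds in the reactant, `C[C:7]#[N+:4][CH-:9]/[C:8](C)=[N:2]/CC`. It is an open chain, and the five labelled atoms run along it in the order N2, C8, C9, N4, C7. N2 bears an ethyl group and is double-bonded to C8. C8 bears a methyl group and is singly bonded to C9. C9 bears one hydrogen and the formal negative charge. N4 bears the formal positive charge and has two neighbours, C9 and C7. C7 bears a methyl group and has N4 as its other neighbour. The two formal charges stand on adjacent atoms, and the molecule as a whole is neutral. N2 and C7 are the two ends of the labelled chain.

The product, `CC[n:2]1[c:8](C)[cH:9][n:4][c:7]1C`, is a five-membered ring with two nitrogens and three carbons, and it has no formal charges. What is new in it is the link from C7 to N2: N2 now bears three carbons, counting the ethyl group, and C7 bears two nitrogens and its methyl group.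

Barriers from the reactant at its lowest located minimum, in electronic energy, in the gas phase, on geometries optimised at B3LYP-D3(BJ)/def2-SVP.

At B3LYP-D3(BJ)/def2-SVP this step's barrier is 1.3 kcal/mol, at B3LYP-D3(BJ)/def2-TZVP 2.1 kcal/mol: a move by +0.8 kcal/mol.

Its class, 42 steps computed alike, has a median of +0.4 kcal/mol for that change, with eight of ten from -0.1 kcal/mol to +0.7 kcal/mol: this step lies over the upper end of that span.

The class's median move, +0.4 kcal/mol, is small: what counts on a next step of this class computed alike is the allowance: the barrier at B3LYP-D3(BJ)/def2-SVP with the median added came within 0.5 kcal/mol of the barrier at B3LYP-D3(BJ)/def2-TZVP in eight of ten or more of these steps.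

For this step too the sum came within the allowance: 1.7 kcal/mol, 0.4 kcal/mol from its barrier at B3LYP-D3(BJ)/def2-TZVP; the allowance is the longer of the span's two sides, so a step beyond the span's nearer end can still lie within the allowance; without the median added the miss is 0.8 kcal/mol; this step is one of the 42 steps counted.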